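`CC(C)/[CH:6]=[S+:9]/[O-:8].c1csc([CH:5]=[CH2:4])c1`

What does one group on C5 do to the barrier of a ring closure, and to the way its two new bonds are made?

The case is a pair with one dipole in common. In the 2-thienyl member the dipole `CC(C)/[CH:6]=[S+:9]/[O-:8]` meets the alkene `c1csc([CH:5]=[CH2:4])c1`, and the step is drawn as `CC(C)/[CH:6]=[S+:9]/[O-:8].c1csc([CH:5]=[CH2:4])c1>>CC(C)[C@H:6]1[S:9][O:8][C@H:5](c2cccs2)[CH2:4]1`. In the dimethylcarbamoyl member the same dipole meets the alkene `CN(C)C(=O)[CH:5]=[CH2:4]` and closes to `CC(C)[C@H:6]1[S:9][O:8][C@H:5](C(=O)N(C)C)[CH2:4]1`. Apart from that one group the two reactions are identical.

In the drawings, the dipole carries an isopropyl group on C6, and S9 stands between C6 and O8. The alkene has a methylene end, C4, and a substituted end, C5. Two bonds form: C6-C4 and O8-C5. C4-C5 drops to a single bond, as does C6-S9, and the product is a ring of five atoms holding C6, S9, O8, C5 and C4. The group that varies stands on C5 itself, directly on an atom that gains a bond; C4, the other alkene carbon, carries only hydrogens.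

How high is the barrier in each member? Does the exchange reach O8-C5, the bond at the substituted carbon, or C6-C4 at the methylene end, or both? And where does each step end?

The barrier is the place to begin. Energies are given in electronic energy at ωB97M-V/def2-TZVP//B3LYP-D3(BJ)/def2-SVP in the gas phase, unless something else is named, and a barrier is counted from the separated molecules. In the calculation, going from the dimethylcarbamoyl member to the 2-thienyl member raises the barrier in electronic energy above the separated molecules at ωB97M-V/def2-TZVP//B3LYP-D3(BJ)/def2-SVP in the gas phase by 3.9 kcal/mol, from 13.4 kcal/mol to 17.3 kcal/mol.

Both transition states have the reacting atoms in a ring of five atoms, and both are exo. The bond orders are of Wiberg's kind, in the IAO basis, at B3LYP-D3(BJ)/def2-SVP. Where along the path do the two saddle points stand? The transition state is early in both members.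

The group stands on C5, and O8-C5 is the bond to look at next. The share of its change in bond order that O8-C5 has made at the transition state of the 2-thienyl member, 21%, is smaller than that at the transition state of the dimethylcarbamoyl member, 27%. Which forming bond is further along within each member? C6-C4 is further along than O8-C5 at the transition state of the dimethylcarbamoyl member, and at the transition state of the 2-thienyl member, O8-C5 is less advanced than C6-C4.

The other forming bond, C6-C4, comes up now, and with it the mean of the two. The two members are about the same in the mean share of their change in bond order that the two forming bonds have made and the share of its change in bond order that C6-C4 has made, all at the transition state.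

How evenly do the two forming bonds change in each member? The synchronicity at the transition state of the dimethylcarbamoyl member, 0.74, is larger than that at the transition state of the 2-thienyl member, 0.62.

Where does each step end, once the ring is closed? The reaction energy in electronic energy between the separate, relaxed molecules of the two sides at ωB97M-V/def2-TZVP//B3LYP-D3(BJ)/def2-SVP in the gas phase for the dimethylcarbamoyl member, -38.2 kcal/mol, is lower than that for the 2-thienyl member, -34.4 kcal/mol.

How do the two barriers stand at the level used for the geometries? The barrier in electronic energy above the separated molecules at B3LYP-D3(BJ)/def2-SVP in the gas phase for the 2-thienyl member, 5.1 kcal/mol, is higher than that for the dimethylcarbamoyl member, 1.2 kcal/mol.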